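Let us write the step on the board, `FC(F)(F)/[CH:9]=[CH:6]/[CH:2]=[CH2:8].CN1C(=O)[CH:4]=[CH:3]C1=O>>CN1C(=O)[C@H:4]2[CH2:8][CH:2]=[CH:6][C@H:9](C(F)(F)F)[C@H:3]2C1=O`, and start with the bonds that have to be made and broken. C8-C4 forms and C9-C3 forms, so two new bonds join the two molecules. C8-C2 drops to a single bond, C6-C9 drops to a single bond, and C4-C3 drops to a single bond. C2-C6 rises to a double bond. The step drawn here, read from left to right, is a Diels-Alder reaction. In the product the trifluoromethyl group stays on C9, and C4 and C3 stay in their five-membered ring, which now shares an edge with a new six-membered ring of carbons. At the saddle point the reacting atoms form a ring of six atoms, and the shape is exo.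

We have one set of geometries for all of this: the saddle point and the minima on both sides are optimised at B3LYP-D3(BJ)/def2-SVP, and every other level on our list is a single point on those geometries. So we put three plain questions. How high is the barrier at each level? What reaction energy does each level give? And how large is the shift in the barrier against the geometry's own level?

Before we write any energy, we fix the convention: the level here is B3LYP-D3(BJ)/def2-SVP in the gas phase and the kind of energy electronic energy, save where another is named; a barrier is measured from the separated molecules. Our first line is a 10.6 kcal/mol barrier in electronic energy above the separated molecules at B3LYP-D3(BJ)/def2-SVP in the gas phase. Beside it goes a 13.3 kcal/mol barrier in electronic energy above the separated molecules at PBE0-D3(BJ)/def2-TZVP//B3LYP-D3(BJ)/def2-SVP in the gas phase. The next line on the board holds a 14.9 kcal/mol barrier in electronic energy above the separated molecules at ωB97X-D/def2-SVP//B3LYP-D3(BJ)/def2-SVP in the gas phase. Under that we write an 18.1 kcal/mol barrier in electronic energy above the separated molecules at ωB97X-D/6-311+G(d,p)//B3LYP-D3(BJ)/def2-SVP in the gas phase. The list closes with a 19.7 kcal/mol barrier in electronic energy above the separated molecules at ωB97X-D/def2-TZVP//B3LYP-D3(BJ)/def2-SVP in the gas phase.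

Now the other end of the path, the reaction energies. We begin with a reaction energy in electronic energy between the separate, relaxed molecules of the two sides at B3LYP-D3(BJ)/def2-SVP in the gas phase that comes to -51.7 kcal/mol. The calculation then has a reaction energy in electronic energy between the separate, relaxed molecules of the two sides at PBE0-D3(BJ)/def2-TZVP//B3LYP-D3(BJ)/def2-SVP in the gas phase that comes to -53.3 kcal/mol. Next on the board stands a reaction energy in electronic energy between the separate, relaxed molecules of the two sides at ωB97X-D/def2-SVP//B3LYP-D3(BJ)/def2-SVP in the gas phase that comes to -60.1 kcal/mol. We also write down a reaction energy in electronic energy between the separate, relaxed molecules of the two sides at ωB97X-D/6-311+G(d,p)//B3LYP-D3(BJ)/def2-SVP in the gas phase that comes to -52.9 kcal/mol. Our final entry here is a reaction energy in electronic energy between the separate, relaxed molecules of the two sides at ωB97X-D/def2-TZVP//B3LYP-D3(BJ)/def2-SVP in the gas phase that comes to -50.5 kcal/mol.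

Last come the shifts, in the same order of levels, each one counted against our first line of barriers. For the first pair, set against B3LYP-D3(BJ)/def2-SVP, PBE0-D3(BJ)/def2-TZVP//B3LYP-D3(BJ)/def2-SVP raises the barrier, counted from the separated molecules, by 2.7 kcal/mol, both in electronic energy in the gas phase. In the second pair, set against B3LYP-D3(BJ)/def2-SVP, ωB97X-D/def2-SVP//B3LYP-D3(BJ)/def2-SVP raises the barrier, counted from the separated molecules, by 4.3 kcal/mol, both in electronic energy in the gas phase. With the third pair, set against B3LYP-D3(BJ)/def2-SVP, ωB97X-D/6-311+G(d,p)//B3LYP-D3(BJ)/def2-SVP raises the barrier, counted from the separated molecules, by 7.5 kcal/mol, both in electronic energy in the gas phase. And in the fourth pair, set against B3LYP-D3(BJ)/def2-SVP, ωB97X-D/def2-TZVP//B3LYP-D3(BJ)/def2-SVP raises the barrier, counted from the separated molecules, by 9.1 kcal/mol, both in electronic energy in the gas phase.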